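`[H]/[N:4]=[C:5](/[CH:2]=[C:8]=[O:3])[CH:7]=C`

C7-C8 forms and C5-C7 breaks. That is the core of the step, and I hold on to it. I read the reactant, `[H]/[N:4]=[C:5](/[CH:2]=[C:8]=[O:3])[CH:7]=C`. C5 carries three things: the imine nitrogen N4, the vinyl group through C7, and C2. C2 goes on to C8, and C8 ends in O3. So the chain C5, C2, C8 has the vinyl group at one end and the ketene carbon at the other.

Now the product, `C=[CH:7][C:8](=[O:3])[CH:2]=[C:5]=[NH:4]`. The vinyl group stands on C8. C8 has become a ketone carbon, and C2-C8 drops to a single bond. C5-C2 rises to a double bond. C5 is now cumulated, doubly bonded to C2 and to N4. The vinyl group has moved from C5 across C2 to C8.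

What does the saddle point look like? C7 has to bridge C5 and C8 while C2 links them. At the transition state, four of the six labelled atoms form a ring, and a bond that changes only in its computed order lies outside it.

The saddle point and the minima on both sides were optimised at B3LYP-D3(BJ)/def2-SVP. Every other level is a single point on those geometries. How high is the barrier, and how does the number differ from one level to the next? I fix the convention: energies are given in electronic energy at B3LYP-D3(BJ)/def2-SVP in the gas phase, unless something else is named, and a barrier is counted from the minimum at the reactant end of the path.

I take the shifts in turn, starting with the same basis set. Set against B3LYP-D3(BJ)/def2-SVP, B3LYP/def2-SVP//B3LYP-D3(BJ)/def2-SVP moves the barrier, counted from the minimum at the reactant end of the path, by 0.1 kcal/mol, which counts as about the same, both in electronic energy in the gas phase. Next I turn to a level with another basis set. Set against B3LYP-D3(BJ)/def2-SVP, M06-2X/def2-TZVP//B3LYP-D3(BJ)/def2-SVP raises the barrier, counted from the minimum at the reactant end of the path, by 5.4 kcal/mol, both in electronic energy in the gas phase. One level remains. Set against B3LYP-D3(BJ)/def2-SVP, ωB97M-V/def2-TZVP//B3LYP-D3(BJ)/def2-SVP raises the barrier, counted from the minimum at the reactant end of the path, by 5.1 kcal/mol, both in electronic energy in the gas phase.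

Now the barriers themselves, in the same order. For the migration of the vinyl group, on the geometries optimised at B3LYP-D3(BJ)/def2-SVP, the saddle point's and those of the minima on both sides, the barrier in electronic energy above the minimum at the reactant end of the path in the gas phase comes to 47.3 kcal/mol at B3LYP-D3(BJ)/def2-SVP, 47.2 kcal/mol at B3LYP/def2-SVP, 52.7 kcal/mol at M06-2X/def2-TZVP and 52.4 kcal/mol at ωB97M-V/def2-TZVP.

What is left is the energy between the two ends of the path. At the geometry's own level the computed result is a 3.9 kcal/mol reaction energy in electronic energy between the minima at the two ends of the path at B3LYP-D3(BJ)/def2-SVP in the gas phase. The single points then yield a 3.6 kcal/mol reaction energy in electronic energy between the minima at the two ends of the path at B3LYP/def2-SVP//B3LYP-D3(BJ)/def2-SVP in the gas phase. After that I have a 4.6 kcal/mol reaction energy in electronic energy between the minima at the two ends of the path at M06-2X/def2-TZVP//B3LYP-D3(BJ)/def2-SVP in the gas phase. The list closes with a 4.9 kcal/mol reaction energy in electronic energy between the minima at the two ends of the path at ωB97M-V/def2-TZVP//B3LYP-D3(BJ)/def2-SVP in the gas phase.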